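Which groups sit on the reacting atoms? On the left of `C/[N:8]=[CH:5]/[CH:7]=[CH:3]\[O:2][C:6](=O)c1ccc(F)cc1>>C[N:8](/[CH:5]=[CH:7]\[CH:3]=[O:2])[C:6](=O)c1ccc(F)cc1`, a methyl group sits on N8 and the acyl carbon C6 on O2, and N8 and O2 stand at the two ends of a chain through C5, C7 and C3.

The step drawn here, read from left to right, is a 1,5-shift of an acyl group from oxygen to nitrogen.

What is the molecule on the left? It is an enol ester of a fluorobenzoic acid: C6 carries a carbonyl oxygen and a benzene ring with fluorine para to C6, and O2 joins C6 to the alkene carbon C3. N8 is the nitrogen of an imine, with its double bond to C5, and C7 and C3 share the alkene double bond.

And the molecule on the right? It is a tertiary amide, with C6 as the amide carbonyl carbon on N8. The other end of the chain is now an aldehyde, with O2 as its carbonyl oxygen on C3, and the alkene double bond lies between C5 and C7.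

Which bonds are new, and which are gone? The new bond is N8-C6, and O2-C6 is lost. Along the chain, N8-C5 drops to a single bond, C5-C7 rises to a double bond, C7-C3 drops to a single bond, and C3-O2 rises to a double bond.

How many molecules stand on each side? One stands on the left and one on the right, and the two are isomers.

For both reaction energies the reactant side's energy is taken off the product side's: a difference between the reactant and the product, each at its lowest located minimum; everything here is at B3LYP-D3(BJ)/def2-SVP in the gas phase, the geometries and harmonic frequencies too; the class is one in which one molecule becomes another. The electronic reaction energy of this step, -5.9 kcal/mol, becomes -5.1 kcal/mol with zero-point energy: the correction amounts to +0.8 kcal/mol. With the count of molecules unchanged no vibration is won from free motion or lost to it; each vibration holds zero-point energy even at absolute zero, and the correction comes from how stiff the vibrations are on either side. Over all 14,077 computed steps in which one molecule becomes another, whatever their class, none larger than 26 non-hydrogen atoms, the correction has a median of 0.0 kcal/mol, and four in five lie between -0.9 kcal/mol and +1.8 kcal/mol; where no class is known, nothing is added to the electronic reaction energy; keep a margin of 1.8 kcal/mol. In this class by itself 156 steps are counted: a median correction of +0.8 kcal/mol, with four in five from +0.3 kcal/mol to +1.3 kcal/mol; the step told here stands inside that range. The finer rule puts the reaction energy with zero-point energy of a further step of the class at its electronic reaction energy plus 0.8 kcal/mol, margin 0.5 kcal/mol, as far as that range reaches from the median; what the margin covers is the correction's spread, not the error of a reaction energy. Here the rule by the count of molecules leaves -5.9 kcal/mol as it stands, and the calculation gives -5.1 kcal/mol: a gap of 0.8 kcal/mol, inside that rule's margin of 1.8 kcal/mol. With the class's median, -5.9 kcal/mol plus 0.8 kcal/mol, the estimate for this step, -5.1 kcal/mol, meets the computed value to the tenth; the nearer estimate is the class's.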